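Put yourself in the forecaster's seat. You get the two structures, the bonds that change, the level of theory and the medium. What you lack is any number from the calculation. Start with the drawing. The step, read from left to right, is `O=C1CC[N+:6](=[CH2:5])[N-:2]1.c1coc([C:4]#[CH:7])c1>>O=C1CC[N:6]2[CH2:5][C:4](c3ccco3)=[CH:7][N:2]12`. As drawn, from left to right, this step is a 1,3-dipolar cycloaddition of an azomethine imine to an alkyne. Partner A is `[CH2:5]=[N+:6]1CCC(=O)[N-:2]1`, which bears N2, C5 and N6, and partner B is `[CH:7]#[C:4]c1ccco1`, which bears C4 and C7.

What can you read off? Partner A has a ring with a carbonyl group next to N2. N2 bears a formal negative charge and N6 a formal positive one, and the methylene carbon C5 is double-bonded to N6. In partner B the furan ring stands on C4, and C7 carries the hydrogen. Two bonds form, C5-C4 and N2-C7. C5-N6 drops to a single bond, and C4-C7, drawn triple on the left, is drawn double on the right.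

What did the forecaster make of this? The forecaster reasoned that C5 was the electrophilic end of partner A and N2 the nucleophilic end. It thought that the furyl group polarised the alkyne, and that C4 was its more electron-rich end, a choice that is probably mistaken, since the π-donating furyl group should make the far carbon, C7, the richer one. The forecaster judged that this supposed polarity match favoured C5-C4, so that C5-C4 should be the shorter contact at the transition state and N2-C7 the longer. The forecaster concluded that both bonds would still lie beyond their final lengths, and that the transition state would sit early on the path. The forecaster reasoned that the carbonyl group would stabilise partner A and raise the barrier a little, and that the furyl group would lower it.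

Now the calculation, and the geometry comes first. What does C5-C4 look like at the transition state? The optimised structure has C5-C4 at 2.28 Å at the transition state. The forecast of 2.25 Å for C5-C4 came out 0.03 Å too short, which counts as a hit.

And the second contact? In the calculation you find N2-C7 at 2.17 Å. The forecast of 2.55 Å for N2-C7 came out 0.38 Å too long. The guess that C5-C4 would be the shorter contact does not hold.

How far have these bonds come? For scale, set those contacts against C5-C4 at 1.52 Å at the product end of the path and N2-C7 at 1.38 Å. Lengths are one measure, and bond orders are another. The charges are IAO charges and the bond orders are of Wiberg's kind, in the IAO basis, at B3LYP-D3(BJ)/def2-SVP. Here you meet a C5-C4 bond order of 0.29 at the transition state and an N2-C7 bond order of 0.30. The two bonds drawn as multiple show a C5-N6 bond order of 1.43 and a C4-C7 bond order of 2.40. C5-C4 has covered 29% of the way to its product bond order, and N2-C7 has covered 27% of the way to its product bond order. The two forming bonds have made 28% of their change in bond order on average. The blind forecast that the transition state would be early holds: this is an early transition state.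

How do the two forming bonds compare? At the transition state, C5-C4 and N2-C7 are about equally far along, and the path runs in one stage. Has charge moved between the partners at that point? Partner A has given up 0.08 e of charge at the transition state, and partner B has taken up 0.08 e of charge at the transition state. Which pair of frontier orbitals lies closer? The gap from the HOMO of partner B to the LUMO of partner A at B3LYP-D3(BJ)/def2-SVP, 4.5 eV, is smaller than the gap from the HOMO of partner A to the LUMO of partner B at B3LYP-D3(BJ)/def2-SVP, 5.3 eV.

Now you can turn to the energies. The setting, unless another is named: electronic energy, ωB97M-V/def2-TZVP//B3LYP-D3(BJ)/def2-SVP, the gas phase, with a barrier measured from the complex of the two partners. What does it cost to distort the partners, and what do you get back from their contact? The 10.2 kcal/mol of electronic energy to distort partner A, the 10.1 kcal/mol of electronic energy to distort partner B and the electronic interaction energy of -17.2 kcal/mol between them add up to the barrier of 3.1 kcal/mol in electronic energy above the separated molecules at B3LYP-D3(BJ)/def2-SVP in the gas phase.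

The whole step comes to a -53.3 kcal/mol reaction energy at ωB97M-V/def2-TZVP//B3LYP-D3(BJ)/def2-SVP in the gas phase, in electronic energy, between the minima at the two ends of the path. And the climb from the complex? The calculation gives a 14.6 kcal/mol barrier at ωB97M-V/def2-TZVP//B3LYP-D3(BJ)/def2-SVP in the gas phase, in electronic energy, above the complex of the two partners. The blind forecast of 16.0 kcal/mol for the barrier in electronic energy above the complex of the two partners at ωB97M-V/def2-TZVP//B3LYP-D3(BJ)/def2-SVP in the gas phase came out 1.4 kcal/mol too high, which counts as a hit.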